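Which bonds have to be made and which broken, going by the atom labels of the reaction as drawn, `C/[N+:6]([CH2-:2])=[CH:3]\C#N.O=C(C(F)(F)F)[CH:7]=[CH2:1]>>C[N:6]1[CH2:2][C@H:7](C(=O)C(F)(F)F)[CH2:1][C@H:3]1C#N`?

As drawn, from left to right, this step is a 1,3-dipolar cycloaddition of an azomethine ylide to an alkene.

Two bonds form, C3-C1 and C2-C7, and no bond breaks. C1-C7 is the double bond of the alkene, and it drops to a single bond, as does the C3-N6 double bond of the ylide.

What does the ylide bring to these changes? Its reacting atoms make up the chain C2, N6, C3. C2 is a methylene carbon with the formal negative charge. N6 carries the formal positive charge and a methyl group, and it is double-bonded to C3. C3 bears one hydrogen and the cyano group.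

What does the alkene bring? C1 is its terminal methylene carbon, with two hydrogens. C7 bears one hydrogen and the trifluoroacetyl group, a ketone carbonyl carrying a trifluoromethyl group. The carbonyl and the trifluoromethyl group appear unchanged in the product.

Which end meets which? C3, the carbon with the cyano group, joins the methylene carbon C1, and the methylene carbon C2 joins C7, the carbon with the ketone group.

What is new in the product? It holds a five-membered ring of one nitrogen and four carbons, a pyrrolidine. N6 is now a neutral ring nitrogen with its methyl group, and the formal charges are gone. C3 bears the cyano group and C7 the trifluoroacetyl group, and each is a stereocentre as drawn.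

Which saddle point is this? The transition state of this step has the shape exo, with the ketone carbonyl s-trans to the reacting C1-C7 double bond.

The geometries come from B3LYP-D3(BJ)/def2-SVP; the barriers, electronic energies in the gas phase, count from the complex of the two partners. From the separated molecules this step's barrier at B3LYP-D3(BJ)/def2-SVP reads -10.0 kcal/mol: the minus sign means that the saddle point lies below them; they first bind to a complex 10.4 kcal/mol below them, and from that complex the barriers here are counted. Keep basis-set superposition in mind: with a double-zeta basis, partners that sit close use each other's basis functions, so the complex and the saddle point both come out a few kcal/mol too low relative to the separated molecules.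

This step's barrier is 0.4 kcal/mol at B3LYP-D3(BJ)/def2-SVP and 1.1 kcal/mol at B3LYP-D3(BJ)/def2-TZVP: it moves by +0.7 kcal/mol. For that change the class's median is +1.4 kcal/mol over 308 steps computed alike; eight of ten lie between +0.8 kcal/mol and +1.9 kcal/mol; this step lies under the lower end of that span. For a next step of this class computed alike: add the class's median to the barrier at B3LYP-D3(BJ)/def2-SVP and allow for 0.6 kcal/mol: in eight of ten or more of these steps the sum lay that near the barrier at B3LYP-D3(BJ)/def2-TZVP. On this step itself 0.4 kcal/mol with the median added gives 1.8 kcal/mol, 0.7 kcal/mol from the 1.1 kcal/mol at B3LYP-D3(BJ)/def2-TZVP: outside that allowance; taken as it is, the barrier at B3LYP-D3(BJ)/def2-SVP misses that at B3LYP-D3(BJ)/def2-TZVP by 0.7 kcal/mol; this step is one of the 308 steps counted.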